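The cyclopentyl member as drawn: `O=[C:7]1[CH2:8][CH:2]=[CH:1][C@H:9](C2CCCC2)[O:3]1>>O=[C:7]=[O:3].C1CCC(/[CH:9]=[CH:1]/[CH:2]=[CH2:8])C1`. The 3-nitrophenyl member as drawn: `O=[N+]([O-])c1cccc([C@@H:9]2[CH:1]=[CH:2][CH2:8][C:7](=O)[O:3]2)c1>>O=[C:7]=[O:3].O=[N+]([O-])c1cccc(/[CH:9]=[CH:1]/[CH:2]=[CH2:8])c1`.

The two reactions shown share their class: either one, taken from left to right as drawn, is a retro-hetero-Diels-Alder loss of carbon dioxide from a 3,6-dihydro-2-pyranone to a diene.

One thing differs between the two structures: the group on C9, which is cyclopentyl in the cyclopentyl member and 3-nitrophenyl in the 3-nitrophenyl member. On the left-hand side, each member is one molecule built on a six-membered ring of O3, C7, C8, C2, C1 and C9, with a carbonyl oxygen on C7. On the right-hand side, each member has two molecules: carbon dioxide, made up of C7, O3 and the carbonyl oxygen, and an open-chain diene running C8, C2, C1, C9. Two bonds are gone and the ring with them: C8-C7 breaks, and C9-O3 breaks. C8-C2 rises to a double bond, C1-C9 rises to a double bond, O3-C7 rises to a double bond, and C2-C1 drops to a single bond. The changed group sits directly on C9, an atom whose bonds change. On the left-hand side, C9 is the ring carbon bonded to O3; on the right-hand side, it is the substituted end of the diene, and C8 is the methylene end. In the cyclopentyl member, a saturated five-membered ring is attached to C9 through one of its carbons. In the 3-nitrophenyl member, a benzene ring is attached to C9 through one of its carbons, and the nitro group stands further off, meta to that carbon.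

Both reaction energies are defined alike: the difference between the separate, relaxed molecules of the two sides, with the left-hand side subtracted; the level B3LYP-D3(BJ)/def2-SVP and the gas phase are common to the four reaction energies; reactants and products keep the structures optimised at B3LYP-D3(BJ)/def2-SVP, where their harmonic frequencies are computed as well; which member has the lower, that is the more negative, reaction energy is said only for differences above 1.0 kcal/mol; in the free energies the temperature is 298.15 K and each molecule is an ideal gas at 1 atm; where one molecule becomes two, vibration is traded for the free motion of a further molecule, and the entropy so gained puts the reaction energy in free energy below the electronic one.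

For the reaction energy in electronic energy the calculation returns 3.7 kcal/mol for the cyclopentyl member and -3.9 kcal/mol for the 3-nitrophenyl member; the 3-nitrophenyl member's reaction energy is the lower of the two, by 7.6 kcal/mol.

Taken in free energy, the reaction energy is -12.7 kcal/mol in the cyclopentyl member's case and -18.0 kcal/mol in the 3-nitrophenyl member's: a difference of 5.3 kcal/mol, and the 3-nitrophenyl member lies lower.

Subtracting the cyclopentyl member's reaction energy from the 3-nitrophenyl member's gives the energy of a formal exchange: the 3-nitrophenyl member's reaction forwards, the cyclopentyl member's backwards.

Between electronic energy and free energy the shifts in reaction energy are -16.4 kcal/mol for the cyclopentyl member, -14.1 kcal/mol for the 3-nitrophenyl member; with its sign, the difference is -7.6 kcal/mol before and -5.3 kcal/mol after the change, 2.3 kcal/mol apart.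

For this class the count runs over 300 pairs, which draw on 247 reactions: the median shift of a reaction energy is 14.4 kcal/mol in size, the median change of a difference 0.5 kcal/mol; eight in ten differences change by 1.2 kcal/mol or less; 215 pairs can be ranked in electronic energy, and in free energy the ranking is unchanged in 176, reversed in 1 and lost, as too close, in 38; that count includes this pair.

Looking ahead to the next pair of this class, no correction is applied: the difference in electronic energy is taken over in free energy, and eight times out of ten that misses by 1.2 kcal/mol or less; in 176 of the 215 ranked pairs the lower member stays the same; for a single reaction energy the median shift is 14.4 kcal/mol, two times the difference's 0.5 kcal/mol or more; the 1.2 kcal/mol reflects how the differences scatter, not how accurate the harmonic treatment is.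

Carried over unchanged, this pair's difference would be off by 2.3 kcal/mol, outside the 1.2 kcal/mol allowed; and the 3-nitrophenyl member keeps the lower reaction energy from electronic energy to free energy.

How often such an estimate holds was counted on some computed cases of the class; for further cases it may hold less often.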